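`COc1ccccc1[C@H:2](C)[c:3]1[n:9][o:1][c:6](=O)[o:8]1`

Let's begin with what you can read off the drawing. C2 carries a hydrogen, a methyl group and an aryl ring with a methoxy group on the carbon next to the point of attachment, and its fourth bond runs to C3, an atom of a five-membered ring. Here is the reaction: `COc1ccccc1[C@H:2](C)[c:3]1[n:9][o:1][c:6](=O)[o:8]1>>COc1ccccc1[C@H:2](C)[N:9]=[C:3]=[O:8].O=[C:6]=[O:1]`.

What is in that ring? Go round it from C3: N9, then O1, then C6, then O8, and back to C3. C3 is joined to N9 by a double bond, N9 and O1 share a single bond, and C6 carries a carbonyl oxygen outside the ring, with O1 and O8 as its neighbours inside it. C6 thus has three oxygens around it, and in the product it keeps two of them.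

Now set the two sides against each other. Where does C2 end up? On N9, at one end of an isocyanate group in which N9 is joined to C3 and C3 to O8. So C2-N9 forms and C2-C3 breaks. C3 starts with three neighbours, C2, N9 and O8, and ends with two, N9 and O8.

What becomes of the rest of the ring? C6 leaves with O1 and its carbonyl oxygen as carbon dioxide. For that, N9-O1 breaks and C6-O8 breaks. And the two oxygens? C3-O8 rises to a double bond, and O1-C6 rises to a double bond. One ring has become two separate molecules, all in the same step. C2 keeps its stereo mark unchanged on both sides, with N9 in the place that C3 holds in the reactant.

How high is the barrier for this step? Energies are electronic, at B3LYP-D3(BJ)/def2-SVP; the barrier is counted from the minimum at the reactant end of the path; each number in a solvent rests on single points at the gas-phase geometries and is set against the gas phase; 0.5 kcal/mol or less counts as about the same. For this loss of carbon dioxide the calculation finds a barrier of 35.8 kcal/mol in the gas phase. The conductor-like model raises the barrier by 0.6 kcal/mol in acetonitrile and raises it by 0.3 kcal/mol in toluene: the second counts as about the same as in the gas phase. SMD raises the barrier by 0.5 kcal/mol in acetonitrile and raises it by 0.3 kcal/mol in toluene: both count as about the same as in the gas phase. Which of the two continuum models is used, the conductor-like one or SMD, moves the barrier by no more than 0.5 kcal/mol for either solvent. The charges are IAO charges. The labelled atoms are C2, the carbon with the aryl ring, and the ring atoms C3, N9, O1, C6 and O8; at them C2-N9 forms, C2-C3, N9-O1 and C6-O8 break, and C3-O8 and O1-C6 gain double-bond character. Signs aside, the labelled atoms bear 0.35 e more charge at the transition state than at the reactant end of the path. Take 100 steps computed alike whose labelled atoms bear over 0.10 e more charge, signs aside, at the transition state: acetonitrile in the conductor-like model lowers the barrier in 62 of them, leaves it about the same in 21 and raises it in 17; this step is among the 17 with the higher barrier; in SMD acetonitrile leaves this step's barrier about the same.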